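What sits on and next to the reacting atoms? In `C=C(C)N(C)[N:5]=[C:6]=N` the carbon C6 stands between two nitrogens and has a double bond to each: one is N5, the other bears a single hydrogen. N5 is bonded to a further nitrogen, and that nitrogen carries a methyl group and an isopropenyl group with a methylene end. The second molecule, `[CH4:2]`, is methane: C2 bears H2 and three further hydrogens.

What does the whole reaction look like as drawn? It is `C=C(C)N(C)[N:5]=[C:6]=N.[CH4:2]>>[H]/N=[C:6](\[NH:5]N(C)C(=C)C)[CH3:2]`. In this step a carbon-carbon bond forms, a hydrogen-nitrogen bond forms, a carbon-hydrogen bond breaks and a carbon-nitrogen double bond becomes a single bond; the steps of its class, steps that start from two molecules, taken from a public data set and computed anew, all share this pattern of bonds between the same elements. Membership goes by the changing bonds and by which of them share an atom, not by what else the molecules bear; the largest member has 10 non-hydrogen atoms.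

Which bonds change, and between which atoms? C2-H2 breaks, and the former H2 is bonded to N5 in the product, where N5-H2 forms. C2-C6 forms as the new carbon-carbon bond. N5-C6 drops to a single bond.

Which atoms make up the ring at the saddle point? C2, H2, N5 and C6 form a ring of four atoms there.

What is new in the product? In `[H]/N=[C:6](\[NH:5]N(C)C(=C)C)[CH3:2]` C6 bears the methyl group of C2, and N5 bears the former H2.

B3LYP-D3(BJ)/def2-SVP, gas phase, for energies, geometries and harmonic frequencies alike; in this class two molecules meet at the saddle point, and both barriers count from the separated molecules. A barrier with zero-point energy is the electronic barrier plus the change in the energy that vibrations retain at absolute zero. In electronic energy the barrier is 69.0 kcal/mol, with zero-point energy 67.1 kcal/mol: this step's correction comes to -1.9 kcal/mol. In the 75 steps counted for this class the median correction is -1.8 kcal/mol, four in five from -2.5 kcal/mol to -0.5 kcal/mol; this step's correction lies inside that range. With only the electronic barrier of a further step in hand: take off 1.8 kcal/mol, keep 1.3 kcal/mol as margin; at least four of five counted steps lay inside. What the median correction gives here, 67.2 kcal/mol, misses the computed 67.1 kcal/mol by 0.1 kcal/mol: inside the margin.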